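Both starting materials are five-membered rings with a sulfur carrying two oxygens, a carbon-carbon double bond and one substituted carbon: `O=[S:6]1(=O)[CH2:7][CH:8]=[CH:5][C@@H:1]1c1cccc(F)c1` and `O=[S:6]1(=O)[CH2:7][CH:8]=[CH:5][C@H:1]1F`. In each, S6 is joined to the methylene carbon C7 on one side and to C1 on the other. C1 carries a hydrogen and the group that varies: a 3-fluorophenyl ring in one member, a single fluorine in the other. C5 and C8 hold the double bond and carry only hydrogens. Sulfur dioxide leaves, so C7-S6 and C1-S6 both break. C7-C8 rises to a double bond, C5-C1 rises to a double bond, and C8-C5 drops to a single bond. The varied group thus sits directly on one of the two carbons whose bond to sulfur breaks.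

The forecaster pictured the aryl ring on C1 lining up with the new diene. It expected that ring to spread out whatever builds on C1 as C1-S6 stretches. It thought the fluorine on that ring would change little. The forecaster argued that a lone fluorine on C1 would prefer a saturated carbon. It expected that fluorine to offer no comparable relief once C1 joins the diene. The forecaster concluded that the 3-fluorophenyl member would have the lower barrier, and that the two members would stand apart by a definite gap.

Now the barriers: barriers are counted from the reactant at its lowest located minimum; unless something else is named they are given in electronic energy, in the gas phase, at ωB97M-V/def2-TZVP//B3LYP-D3(BJ)/def2-SVP. The blind forecast that the 3-fluorophenyl member would have the lower barrier does not hold: the barrier in electronic energy above the reactant at its lowest located minimum at ωB97M-V/def2-TZVP//B3LYP-D3(BJ)/def2-SVP in the gas phase for the 3-fluorophenyl member, 34.7 kcal/mol, is higher than that for the fluoro member, 31.9 kcal/mol. As for the size of the gap, the blind forecast of 3.0 kcal/mol for the gap by which the 3-fluorophenyl member would lie below the other, both barriers taken in electronic energy above the reactant at its lowest located minimum at ωB97M-V/def2-TZVP//B3LYP-D3(BJ)/def2-SVP in the gas phase, came out 5.8 kcal/mol too large. Read from one member to the other, the barrier in electronic energy above the reactant at its lowest located minimum at ωB97M-V/def2-TZVP//B3LYP-D3(BJ)/def2-SVP in the gas phase of the fluoro member lies 2.8 kcal/mol below that of the 3-fluorophenyl member.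

The next question is what the two transition states look like. Charges are IAO charges and bond orders are Wiberg bond orders in the IAO basis, at B3LYP-D3(BJ)/def2-SVP. The varied group stands on C1. The bond to ask about now is C1-S6, the one attached to the changed carbon. C1-S6 at the transition state of the fluoro member, 2.35 Å, is shorter than that bond at the transition state of the 3-fluorophenyl member, 2.49 Å. At the other end of the ring stands C7, with only hydrogens on it. The two members are about the same in the C7-S6 distance and the charge on C7, all at the transition state. Taking each ring on its own, C7-S6 at the transition state of the 3-fluorophenyl member, 2.23 Å, is shorter than C1-S6, 2.49 Å, and C7-S6 at the transition state of the fluoro member, 2.22 Å, is shorter than C1-S6, 2.35 Å. The transition state is central in both members.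

Then the atoms that carry the breaking bonds. On the changed carbon, the charge on C1 at the transition state of the 3-fluorophenyl member, -0.15 e, is more negative than that at the transition state of the fluoro member, 0.10 e. At the sulfur, the charge on S6 at the transition state of the fluoro member, 1.53 e, is more positive than that at the transition state of the 3-fluorophenyl member, 1.49 e.

Then where the step ends, with sulfur dioxide and the open diene apart from each other. The reaction energy in electronic energy between the separate, relaxed molecules of the two sides at ωB97M-V/def2-TZVP//B3LYP-D3(BJ)/def2-SVP in the gas phase for the 3-fluorophenyl member, 15.9 kcal/mol, is higher than that for the fluoro member, 10.8 kcal/mol. For a second look at the barriers, the barrier in electronic energy above the reactant at its lowest located minimum at B3LYP-D3(BJ)/def2-SVP in the gas phase for the 3-fluorophenyl member, 19.2 kcal/mol, is higher than that for the fluoro member, 17.5 kcal/mol.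

Does the C1-S6 distance at the transition state go along with the barrier in this pair?

In this pair the lower barrier in electronic energy above the reactant at its lowest located minimum at ωB97M-V/def2-TZVP//B3LYP-D3(BJ)/def2-SVP in the gas phase goes with the shorter C1-S6 distance at the transition state.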